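The trifluoromethyl member: `C/[N+:4]([CH2-:2])=[CH:3]\C#N.FC(F)(F)[C:5]#[CH:9]>>C[N:4]1[CH2:2][CH:9]=[C:5](C(F)(F)F)[C@@H:3]1C#N`. The cyclopropyl member: `C/[N+:4]([CH2-:2])=[CH:3]\C#N.C1CC1[C:5]#[CH:9]>>C[N:4]1[CH2:2][CH:9]=[C:5](C2CC2)[C@@H:3]1C#N`. Taken from left to right as drawn, the one reaction is a 1,3-dipolar cycloaddition of an azomethine ylide to an alkyne and so is the other.

Same in both: the ylide on the left-hand side, one molecule built around N4. N4 carries a methyl group and a formal plus charge. It has a single bond to C2, a methylene end with a formal minus charge, and a double bond to C3, which holds the cyano group. Beside the ylide stands a terminal alkyne, C5 triple-bonded to C9, with hydrogen on C9. The right-hand side of each member is one molecule, a five-membered ring with one nitrogen in it. Two bonds form, the same pair in both members: C3-C5 and C2-C9. They close the ring through N4. C5-C9 is drawn triple on the left and double on the right. The nitrogen's double bond to the cyano-bearing carbon is drawn single on the right, and both formal charges are gone. The one group that changes is the substituent on C5: the trifluoromethyl member has a trifluoromethyl group there, the cyclopropyl member a cyclopropyl group. On each side it is bonded directly to C5, an atom whose bonds change: an alkyne carbon on the left, a ring carbon of the carbon-carbon double bond on the right.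

The four reaction energies are computed at B3LYP-D3(BJ)/def2-SVP for the gas phase; for both members the reaction energy is taken between the separate, relaxed molecules of the two sides, right-hand side less left-hand side; the structures of reactants and products were optimised once, at B3LYP-D3(BJ)/def2-SVP, and their harmonic frequencies come from that level too; lower means further towards the negative; at 1.0 kcal/mol or less apart, two reaction energies are too close to call; the conditions behind a free energy are an ideal gas at 1 atm for each molecule, and 298.15 K; both reactions join two molecules into one; the entropy lost with the free motion of two molecules enters only the free energy, with a plus sign. The reaction energies in electronic energy are -79.6 kcal/mol (the trifluoromethyl member) and -73.1 kcal/mol (the cyclopropyl member); the trifluoromethyl member's reaction energy is the lower of the two, by 6.5 kcal/mol. For the reaction energy in free energy the calculation returns -62.2 kcal/mol for the trifluoromethyl member and -55.3 kcal/mol for the cyclopropyl member; the trifluoromethyl member's reaction energy is the lower of the two, by 6.9 kcal/mol. Run the cyclopropyl member's reaction forwards and the trifluoromethyl member's backwards, on paper: the energy of that exchange is the cyclopropyl member's reaction energy less the trifluoromethyl member's. On going from electronic energy to free energy the reaction energy of the trifluoromethyl member shifts by +17.4 kcal/mol, the one of the cyclopropyl member by +17.8 kcal/mol; the difference reads +6.5 kcal/mol in electronic energy and +6.9 kcal/mol in free energy and so changes by 0.4 kcal/mol. The count for this class covers 545 pairs built from 374 reactions: by size, reaction energies shift by 17.7 kcal/mol in the median and differences change by 0.7 kcal/mol; eight in ten differences change by no more than 1.6 kcal/mol; a lower member can be named in electronic energy in 468 pairs: in free energy the same member is lower in 429, the other in none, and the call is too close in 39; that count includes this pair. If a further pair from the class is to be judged, carry the difference in electronic energy over unchanged; eight times out of ten the difference in free energy lies within 1.6 kcal/mol of that; of the 468 ranked pairs the ranking survives in 429; the 0.7 kcal/mol of a difference compares with 17.7 kcal/mol for a reaction energy on its own: at least double; agreement between the two settings is counted; the accuracy of the harmonic treatment is a separate matter. The rule, applied to this pair, misses by 0.4 kcal/mol, within the 1.6 kcal/mol allowed; the trifluoromethyl member stays the lower member, in electronic energy and in free energy.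

How often such an estimate holds was counted on some computed cases of the class; for further cases it may hold less often.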